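`CC(=O)[CH:4]=[N+:5]=[N-:9].CC[C:1](C)=[S:2]`

Question: what does "the barrier" of the step below mean, and how high is it?

On the diazo partner, C4 carries a hydrogen and an acetyl group and is bonded to N5, which is bonded to the terminal N9. On the thiocarbonyl partner, C1 carries an ethyl and a methyl group and is double-bonded to S2. The reaction as drawn is `CC(=O)[CH:4]=[N+:5]=[N-:9].CC[C:1](C)=[S:2]>>CC[C@:1]1(C)[N:9]=[N:5][C@@H:4](C(C)=O)[S:2]1`. C4-S2 and N9-C1 are the two new bonds, so a five-membered ring closes. C4-N5 and S2-C1 each drop to a single bond. The step drawn here, read from left to right, is a 1,3-dipolar cycloaddition of a diazo compound to a thiocarbonyl group.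

How high is the saddle point, and how far does its number move with the kind of energy and with the starting point of the count? Energies are given in electronic energy at ωB97M-V/def2-TZVP//B3LYP-D3(BJ)/def2-SVP in the gas phase, unless something else is named, and a barrier is counted from the separated molecules. The bare figure is a barrier in electronic energy above the separated molecules at ωB97M-V/def2-TZVP//B3LYP-D3(BJ)/def2-SVP in the gas phase that comes to 10.6 kcal/mol. The first correction leads to a barrier in electronic energy with zero-point energy above the separated molecules at ωB97M-V/def2-TZVP//B3LYP-D3(BJ)/def2-SVP in the gas phase that comes to 12.0 kcal/mol. Next in the series comes a barrier in enthalpy above the separated molecules at ωB97M-V/def2-TZVP//B3LYP-D3(BJ)/def2-SVP in the gas phase that comes to 11.3 kcal/mol. The series then reaches a barrier in free energy (harmonic, 1 atm) above the separated molecules at ωB97M-V/def2-TZVP//B3LYP-D3(BJ)/def2-SVP in the gas phase that comes to 26.0 kcal/mol.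

The treatment of low modes after Grimme gives each vibration an entropy between that of a harmonic oscillator and that of a free rotor, with softer vibrations closer to the rotor, while zero-point energy and enthalpy stay harmonic. Under this treatment the saddle point has a barrier in free energy (low modes after Grimme, 1 atm) above the separated molecules at ωB97M-V/def2-TZVP//B3LYP-D3(BJ)/def2-SVP in the gas phase that comes to 26.0 kcal/mol. A change of standard state brings a barrier in free energy (low modes after Grimme, 1 M) above the separated molecules at ωB97M-V/def2-TZVP//B3LYP-D3(BJ)/def2-SVP in the gas phase that comes to 24.1 kcal/mol. The harmonic counterpart is a barrier in free energy (harmonic, 1 M) above the separated molecules at ωB97M-V/def2-TZVP//B3LYP-D3(BJ)/def2-SVP in the gas phase that comes to 24.2 kcal/mol.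

Where does the count begin: at the separated molecules, or at the complex that they form? The complex as zero gives a barrier in electronic energy above the complex of the two partners at ωB97M-V/def2-TZVP//B3LYP-D3(BJ)/def2-SVP in the gas phase that comes to 17.9 kcal/mol. The same zero gives a barrier in free energy (low modes after Grimme, 1 atm) above the complex of the two partners at ωB97M-V/def2-TZVP//B3LYP-D3(BJ)/def2-SVP in the gas phase that comes to 19.9 kcal/mol. How far apart do the two zeros lie on the energies of the geometry optimisation? Counted from the complex of the two partners the barrier in electronic energy at B3LYP-D3(BJ)/def2-SVP in the gas phase is 10.7 kcal/mol higher than counted from the separated molecules. Keep basis-set superposition in mind: with a double-zeta basis, partners that sit close use each other's basis functions, so the complex and the saddle point both come out a few kcal/mol too low relative to the separated molecules.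

Where does the step lead? It ends in the ring `CC[C@]1(C)N=N[C@@H](C(C)=O)S1`. The step has a reaction energy in electronic energy between the minima at the two ends of the path at ωB97M-V/def2-TZVP//B3LYP-D3(BJ)/def2-SVP in the gas phase that comes to -18.9 kcal/mol. It also shows a reaction energy in electronic energy between the minima at the two ends of the path at B3LYP-D3(BJ)/def2-SVP in the gas phase that comes to -11.1 kcal/mol.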